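I start with what the forecaster could see. It had the two drawn structures, the list of bonds that change, the method and the medium. It had no energy, no length, no bond order. I take the same view for a moment.

The reactant is `C[c:2]1[nH][cH:3][c:9](N)[cH:8]1`. It is a five-membered ring with one nitrogen. C2 carries the methyl group, C9 carries the amino group, and C2 and C3 both sit next to the ring nitrogen. The product is `C[C:2]12N[CH:3]1[C:9](N)=[CH:8]2`. One bond forms, C2-C3, and nothing breaks. That new bond cuts the old ring into a three-membered ring of C2, nitrogen and C3, joined to a four-membered ring of C2, C3, C9 and C8. In the drawing the double bond that remains lies between C9 and C8.

Now the forecaster's line of thought. The forecaster reasoned that the reactant gives up the stabilization of its cyclic pi system. It reasoned that the product, with two small rings in one frame, should lie very high in energy. It thought that C2 and C3 would have to travel a long way toward each other. It judged that a thermal closure of this kind should be electronically disfavoured as well. The forecaster thought that the methyl and amino groups would help only marginally. From all this it expected a very high barrier. The forecaster argued that a product so high in energy should make the transition state look like the product. It therefore expected a late transition state, with the new bond somewhat longer than a normal single bond.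

I turn to the calculation, geometry before energy. At the saddle point I find a C2-C3 distance of 2.00 Å at the transition state. On that length, the forecast of 1.92 Å for C2-C3 was 0.08 Å too short, which counts as a hit. For reference, the path ends at a C2-C3 distance of 1.48 Å at the product end of the path.

How far has the bonding come at that point? A convention is needed here: by bond order is meant the Wiberg bond order in the IAO basis, by charge the IAO charge. The optimised saddle point has C2-C3 with a bond order of 0.49 at the transition state. Around the ring it shows C9-C3 with a bond order of 0.99, C9-C8 with a bond order of 1.59 and C2-C8 with a bond order of 1.06. As a share of the whole change, C2-C3 has made 44% of its change in bond order. I also note that along the path the bonds change in one stage. The blind forecast that the transition state would be late does not hold: the transition state is central.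

The two closing carbons carry charge, and I check both ends. C3 goes from -0.18 e on C3 at the reactant end of the path to -0.34 e on C3 at the transition state. C2 goes from 0.07 e on C2 at the reactant end of the path to 0.25 e on C2 at the transition state.

Energy remains. One convention again: what follows is electronic energy at B3LYP-D3(BJ)/def2-SVP in the gas phase wherever nothing else is named, with each barrier counted from the minimum at the reactant end of the path. Between the two minima the computed path has a 70.4 kcal/mol reaction energy in electronic energy between the minima at the two ends of the path at B3LYP-D3(BJ)/def2-SVP in the gas phase. The climb to the saddle point comes out as a 96.6 kcal/mol barrier in electronic energy above the minimum at the reactant end of the path at B3LYP-D3(BJ)/def2-SVP in the gas phase. Set against that number, the blind forecast of 76.0 kcal/mol for the barrier in electronic energy above the minimum at the reactant end of the path at B3LYP-D3(BJ)/def2-SVP in the gas phase was 20.6 kcal/mol too low.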